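Start with the groups at the reacting atoms, as drawn in `[CH3:4][OH:5].CC(C)OC[C:8](C)=[O:1]>>[CH2:4]=[O:5].CC(C)OC[C@H:8](C)[OH:1]`. As drawn, from left to right, this step is an uncatalysed transfer of two hydrogens from an alcohol to a carbonyl group.

The alcohol is methanol, `[CH3:4][OH:5]`. C4 carries O5 and three hydrogens, one of them named H4, and O5 carries H5. The carbonyl partner is a ketone, `CC(C)OC[C:8](C)=[O:1]`. C8 is double-bonded to O1 and carries two carbon groups, a methyl group and a methylene. That methylene is joined to an ether oxygen, and the ether oxygen is joined to the central carbon of an isopropyl group. None of these ether atoms has a label, and none of their bonds changes. As drawn, the ketone has no hydrogen on C8 or O1, and neither reactant contains a ring. Every species in the equation is neutral.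

Both hydrogens that move start on neighbouring atoms of methanol. H4 is on carbon and ends on carbon: H4-C4 breaks and H4-C8 forms. H5 is on oxygen and ends on oxygen: O5-H5 breaks and H5-O1 forms. Two bonds form and two break in the same step. C4-O5 rises to a double bond, and C8-O1 drops to a single bond.

On the right stand formaldehyde, `[CH2:4]=[O:5]`, and a secondary alcohol, `CC(C)OC[C@H:8](C)[OH:1]`. C4 now bears two hydrogens and O5 bears none. C8 now bears the former H4, and O1 is a hydroxyl oxygen bearing the former H5. With four different groups, C8 is a stereocentre, drawn with one defined configuration.

Geometries from B3LYP-D3(BJ)/def2-SVP; on them electronic energies in the gas phase, barriers from the separated molecules. 22.0 kcal/mol at B3LYP-D3(BJ)/def2-SVP, 31.2 kcal/mol at ωB97M-V/def2-TZVP: this step's barrier moves by +9.2 kcal/mol between the two. That move has a median of +9.1 kcal/mol in its class (75 steps computed alike) and runs from +8.6 kcal/mol to +9.8 kcal/mol in eight of ten: this step lies inside that span. For a next step of this class computed alike: add the class's median to the barrier at B3LYP-D3(BJ)/def2-SVP and allow for 0.7 kcal/mol: in eight of ten or more of these steps the sum lay that near the barrier at ωB97M-V/def2-TZVP. For this step the sum is 31.1 kcal/mol and the barrier at ωB97M-V/def2-TZVP 31.2 kcal/mol: 0.1 kcal/mol apart, within the allowance; without the median added the miss is 9.2 kcal/mol; this step is itself among the 75 steps counted.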